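A student asks: how high is the barrier for this step? Turn first to the drawing, with the starting complex ahead of the reaction sign and the product behind it: `[CoH:6]<-1(<-[P:2](C)(C)C)(<-[C-:1]#[O+])(<-[C-]#[O+])<-[CH2:3]=[CH:5]1CC(=O)[C@@H]1[C@]2(O)C(C(C[C@@H]2CC1)=O)=C>>[Co:6](<-[P:2](C)(C)C)(<-[C-:1]#[O+])(<-[C-]#[O+])[CH2:3][CH2:5]CC([C@@H]1[C@@]2(C(C(=O)C[C@@H]2CC1)=C)O)=O`. The step is a hydride shift from cobalt to the inner carbon of a bound alkene. Arrows in the drawing mark atoms through which ligands lend electrons to the metal, and arrows from neighbouring carbons stand for one side-on hold. Read the metal first, as everything in this step happens around it. In the starting complex Co6 holds trimethylphosphine and two carbon monoxide ligands, and it also carries the hydride H6 and the alkene made of C3 and C5. C3 is the terminal carbon of that alkene, and C5 is the inner carbon that carries the chain. That chain ends in a ketone attached to a fused bicyclic unit bearing a hydroxyl group, an exocyclic methylene and a second ketone. In the product, C3 sits on Co6 as an alkyl carbon. The alkene starts lined up with the bond from Co6 to H6. On Co6, P2 starts opposite H6, and at the end it still stands opposite H6. OrbMol v2 (a neural network potential) gave energies and coordinates; OrbMol v2 imitates ωB97M-V/def2-TZVPD, and a small network trained at this level on similar steps corrected geometries and energies alike. The complex was computed as a singlet at all three points.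

The forecaster was given the drawing, the kind of step, the method and a note on the starting form, but no number. The forecaster read the phosphine as a strong donor that loosened the metal's hold on the hydride and left it more mobile. It reasoned that the same donor also enriched the metal and gripped the alkene harder through back-donation, which offset part of that gain. It judged that little reorganisation was needed beyond a slide of the alkene and a bend of H6 toward C5, and it pictured a tight saddle point on an easy path, as the metal kept its hold on hydrogen while the new carbon-hydrogen bond grew. It weighed a steric cost at the substituted carbon C5, but it noted that the bulk sat several atoms away from the metal on a flexible tether. It also counted the lost alkene hold and the lower electron count as costs, which it expected an agostic contact to soften, and it settled on a modest barrier. Finally, it expected a saddle point early to middling along the path, with the metal-hydrogen bond stretched only a little and the new carbon-hydrogen distance still long.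

Now for the calculation. Barriers are counted from the starting form, as gas-phase electronic energy. The answer to the student is a 3.0 kcal/mol barrier. The barrier rests on one initial conformer. For the barrier the forecast was 8.0 kcal/mol, 5.0 kcal/mol too high. The end lies at -0.4 kcal/mol against the start, which counts as level.

Follow the moving hydrogen next. C5-H6 forms while Co6-H6 and Co6-C5 turn into an agostic contact. C5-H6 is 1.59 Å at the top and 1.20 Å at the finish, and for C5-H6 at the transition state the forecast came to 1.72 Å, 0.13 Å too long. At the outset Co6-H6 is 1.48 Å, at the top 1.50 Å, at the finish 1.67 Å, and the forecast of 1.53 Å for Co6-H6 at the saddle point came out 0.03 Å too long. At the top Co6-C5 comes to 2.12 Å; it is 2.17 Å at the outset and 2.17 Å at the finish. At the end H6 and C5 are held by Co6 in an agostic contact, which the drawing leaves out.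

The alkene carbons and the ligands on the metal complete the picture. At the outset C5-C3 is 1.37 Å, at the top 1.41 Å, at the finish 1.48 Å, and Co6-C3 moves from 2.06 Å at the top to 1.96 Å at the finish. Co6-C1 is 1.76 Å at the outset, 1.79 Å at the top and 1.82 Å at the finish, and Co6-P2 measures 2.16 Å at the top, against 2.19 Å at the outset and 2.14 Å at the finish.

Two limits go with these figures. Forms with the ligands rearranged were not computed, and no other reactive group of the molecule was tested. Electronic energies contain no zero-point energy, and a hydrogen moves in this step.

The calculation did not choose which carbon ends on cobalt; the drawing set it.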